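The step `N#Cc1ccc([C:9]2=[C:2](Cl)[CH2:8][O:3][C:7](=O)[CH2:1]2)cc1>>N#Cc1ccc([C:9]([C:2](Cl)=[CH2:8])=[CH2:1])cc1.O=[C:7]=[O:3]` starts from a six-membered ring that holds one oxygen atom and a carbonyl group. The ring double bond joins C9, which carries a para-cyanophenyl group, to C2, which carries the chlorine. Two methylene carbons flank this double bond: C8 is attached to the ring oxygen O3, and C1 to the carbonyl carbon C7. As drawn, C1-C7 breaks and C8-O3 breaks. In the drawn products, C1-C9 rises to a double bond, C2-C8 rises to a double bond, O3-C7 rises to a double bond and C9-C2 drops to a single bond. The step drawn here, read from left to right, is a retro-hetero-Diels-Alder loss of carbon dioxide from a 3,6-dihydro-2-pyranone to a diene.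

From these structures the forecaster reasoned that the forming double bonds would repay the two breaking bonds only in part. It expected the aryl group on C9 to bring the barrier down somewhat at an asynchronous transition state. The cyano group on that ring should blunt the help. For the energy of the whole step, the forecaster reasoned that the products would gain a diene conjugated with the aryl ring and the two strong double bonds of carbon dioxide, but that they would pay for two lost single bonds and the carbon-oxygen double bond of the ester. It concluded that the step would be uphill in electronic energy.

The height of one saddle point can be quoted in more than one way, and two of the choices can be followed here: the starting point and the level of theory. Unless something else is named, an energy here is an electronic energy at ωB97M-V/def2-TZVP on geometries from B3LYP-D3(BJ)/def2-SVP in the gas phase, and a barrier is counted from the reactant at its lowest located minimum. On that footing the climb to the saddle point comes out as a barrier of 48.7 kcal/mol in electronic energy above the reactant at its lowest located minimum at ωB97M-V/def2-TZVP//B3LYP-D3(BJ)/def2-SVP in the gas phase. The blind forecast of 37.0 kcal/mol for the barrier in electronic energy above the reactant at its lowest located minimum at ωB97M-V/def2-TZVP//B3LYP-D3(BJ)/def2-SVP in the gas phase was 11.7 kcal/mol too low.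

The count can also start from the foot of the path itself, and that start gives a barrier of 48.7 kcal/mol in electronic energy above the minimum at the reactant end of the path at ωB97M-V/def2-TZVP//B3LYP-D3(BJ)/def2-SVP in the gas phase.

Turning to the level of theory, keeping the structures of the saddle point and of the minima on both sides as B3LYP-D3(BJ)/def2-SVP gave them, the barrier in electronic energy above the reactant at its lowest located minimum in the gas phase is 43.4 kcal/mol at B3LYP-D3(BJ)/def2-SVP, 40.1 kcal/mol at B3LYP-D3(BJ)/def2-TZVP, 48.9 kcal/mol at PBE0-D3(BJ)/def2-SVP, 46.7 kcal/mol at ωB97X-D/6-311+G(d,p) and 48.7 kcal/mol at ωB97M-V/def2-TZVP. Set against the level that supplied the geometries, each of the others shows a shift of its own. Going from B3LYP-D3(BJ)/def2-SVP to B3LYP-D3(BJ)/def2-TZVP//B3LYP-D3(BJ)/def2-SVP, in electronic energy in the gas phase, lowers the barrier, counted from the reactant at its lowest located minimum, by 3.3 kcal/mol. In the second comparison, going from B3LYP-D3(BJ)/def2-SVP to PBE0-D3(BJ)/def2-SVP//B3LYP-D3(BJ)/def2-SVP, in electronic energy in the gas phase, raises the barrier, counted from the reactant at its lowest located minimum, by 5.5 kcal/mol. In the third, going from B3LYP-D3(BJ)/def2-SVP to ωB97X-D/6-311+G(d,p)//B3LYP-D3(BJ)/def2-SVP, in electronic energy in the gas phase, raises the barrier, counted from the reactant at its lowest located minimum, by 3.3 kcal/mol.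

The step ends on a reaction energy in electronic energy between the minima at the two ends of the path at ωB97M-V/def2-TZVP//B3LYP-D3(BJ)/def2-SVP in the gas phase that comes to -2.5 kcal/mol. Beside it stands a reaction energy in electronic energy between the minima at the two ends of the path at B3LYP-D3(BJ)/def2-SVP in the gas phase that comes to -2.1 kcal/mol. The calculation adds a reaction energy in electronic energy between the separate, relaxed molecules of the two sides at ωB97M-V/def2-TZVP//B3LYP-D3(BJ)/def2-SVP in the gas phase that comes to 0.9 kcal/mol. The blind forecast of 8.0 kcal/mol for the reaction energy in electronic energy between the separate, relaxed molecules of the two sides at ωB97M-V/def2-TZVP//B3LYP-D3(BJ)/def2-SVP in the gas phase was 7.1 kcal/mol too high.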